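Note to self, one step, read off the drawing: `CC(C)[C:8]#[N+:9][O-:7].CS[C:4](C)=[CH2:5]>>CS[C@@:4]1(C)[C:8](C(C)C)=[N:9][O:7][CH2:5]1`. On the left, C8 carries an isopropyl group and is triply bonded to N9. N9 bears the formal plus charge and is bonded to O7, which bears the formal minus charge: this is the nitrile oxide `CC(C)C#[N+][O-]`. The partner is the alkene `[CH2:5]=[C:4](C)SC`. In it, C4 carries a methyl group and a methylthio group, with the sulfur bonded directly to C4, right next to the double bond. C5 is a plain methylene end with two hydrogens and neither of those groups on it.

Now link the ends. The product has C8 joined to C4 and O7 joined to C5, so the carbon end of the nitrile oxide goes to the substituted alkene carbon and the oxygen end goes to the methylene. C8-C4 and O7-C5 both form in the same step. C4-C5 drops to a single bond. C8-N9 is drawn triple on the left and double on the right, N9-O7 is drawn single on both sides, and the formal charges on N9 and O7 are gone from the product.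

Walk round the product: C4, C8, N9, O7, C5 and back to C4, a ring of five atoms with a carbon-nitrogen double bond in it. The isopropyl group stays on C8. C4 keeps its methyl and methylthio groups, so it holds four different groups, and the product is drawn as one enantiomer. At the saddle point the reacting atoms form a ring of five atoms.

So what does it cost to reach that saddle point? No structure was relaxed in a solvent: each number there rests on single points at the gas-phase geometries and is set against the gas phase; energies are electronic, at B3LYP-D3(BJ)/def2-SVP, the barrier counted from the complex of the two partners; 0.5 kcal/mol or less counts as about the same. The calculation gives a barrier of 21.2 kcal/mol in the gas phase. For acetonitrile, the conductor-like model raises the barrier by 0.3 kcal/mol; SMD raises it by 0.4 kcal/mol: both count as about the same as in the gas phase. The sulfur stays bonded to C4 on both sides of the arrow. For toluene, the conductor-like model raises the barrier by 0.1 kcal/mol; SMD raises it by 0.5 kcal/mol: both count as about the same as in the gas phase. Between the two solvents in the conductor-like model the barrier differs by 0.2 kcal/mol, which counts as about the same. By charge is meant the IAO charge. The labelled atoms are C8, N9 and O7 of the nitrile oxide and C4 and C5 of the alkene, and at them C8-C4 and O7-C5 form, C4-C5 drops to a single bond, and C8-N9 goes from triple to double as drawn. The labelled atoms bear 0.24 e less charge, whatever its sign, at the transition state than at the reactant end of the path. Of every 100 steps computed alike whose labelled atoms bear over 0.10 e less charge, signs aside, at the transition state, acetonitrile in the conductor-like model lowers the barrier in 31, leaves it about the same in 38 and raises it in 31: this step is one of the 38 with about the same barrier; in SMD acetonitrile leaves this step's barrier about the same.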